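`N#Cc1ccc([C:1]([CH:7]=[CH2:3])=[N+:5]=[N-:6])cc1`

Look at what the drawing puts on the reacting atoms: on the left, C1 bears an aryl ring with a cyano group para to it, the diazo group N5-N6 and the vinyl group made of C7 and C3: `N#Cc1ccc([C:1]([CH:7]=[CH2:3])=[N+:5]=[N-:6])cc1>>N#Cc1ccc([C:1]2=[CH:7][CH2:3][N:6]=[N:5]2)cc1`. As drawn, from left to right, this step is a 1,5-electrocyclisation of a vinyldiazo compound to a 3H-pyrazole. What is the molecule on the left? It is an open chain of five atoms, running C3, C7, C1, N5, N6, with a methylene end at C3 and a nitrogen end at N6. C7 between them carries one hydrogen. The formal charges sit in the diazo group: plus on N5, minus on N6. And the molecule on the right? It is a five-membered ring built from those same five atoms, with no formal charge on any of them. C1 is the ring carbon that holds the aryl ring, and it stands next to N5. C3 is the ring atom with two hydrogens, and it stands next to N6. Which bond is new? C3-N6 forms and closes the ring. Which bonds are gone? Every link of the chain is still there on the right, and no atom leaves its partner. What changes in the chain? C3-C7 drops to a single bond, C7-C1 rises to a double bond, and C1-N5 drops to a single bond. Only the level of the energy changes: the geometries are those of B3LYP-D3(BJ)/def2-SVP; the comparison is of electronic energies in the gas phase; reaction energies are differences between the reactant and the product, each at its lowest located minimum. From B3LYP/def2-SVP to B3LYP-D3(BJ)/def2-SVP this step's reaction energy goes from -8.1 kcal/mol to -7.9 kcal/mol; the shift is +0.2 kcal/mol. Within the class, over 97 counted steps, shifts run from 0.0 kcal/mol to +0.7 kcal/mol in eight cases of ten, with a median of +0.4 kcal/mol; this step is among those counted and lies inside that span. As to a further step of the class, add 0.4 kcal/mol to its reaction energy at B3LYP/def2-SVP to estimate the one at B3LYP-D3(BJ)/def2-SVP, with a margin of 0.4 kcal/mol, as far as that span reaches from the median; that margin is on the change of level alone. Applied to this step, the rule turns -8.1 kcal/mol into -7.7 kcal/mol (plus 0.4 kcal/mol), against -7.9 kcal/mol at B3LYP-D3(BJ)/def2-SVP, 0.2 kcal/mol away, inside the margin.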